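What happens in the step `C[Si](C)(C)O[C@H:8](C)/[CH:9]=[CH:5]\[CH:4]=[CH2:1]>>C[Si](C)(C)O/[C:8](C)=[CH:9]/[CH:5]=[CH:4]\[CH3:1]`, and how high is its barrier?

In the reactant `[CH2:1]=[CH:4]/[CH:5]=[CH:9]\[C@@H:8](C)O[Si](C)(C)C`, C8 carries a trimethylsilyloxy group through oxygen, a methyl group and the hydrogen H8, and it is bonded to C9. C8 is a stereocentre, and it is the one saturated carbon of the chain C8, C9, C5, C4, C1. C9 is doubly bonded to C5, and that double bond is drawn cis: C8 and C4 stand on the same side of it. C5 is singly bonded to C4, and C4 is doubly bonded to the methylene end C1, so the two double bonds are conjugated.

The product `[CH3:1]/[CH:4]=[CH:5]\[CH:9]=[C:8](/C)O[Si](C)(C)C` has the trimethylsilyloxy group and the methyl group on C8, but H8 is gone from that carbon and C8 is now doubly bonded to C9. C9 is singly bonded to C5, C5 is doubly bonded to C4, and C1 is now a methyl group on C4. Two drawn details come with this: the oxygen on C8 stands trans to C5 across the new double bond, and C9 and C1 stand cis across the other.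

Laying one drawing over the other gives the change. H8 leaves C8 and arrives on C1, at the other end of the chain. H8-C1 forms and H8-C8 breaks in the same step. The two double bonds each move one position toward C8, and the carbon skeleton stays as it is. No bond to the trimethylsilyloxy group or to the methyl group on C8 changes. Both structures are neutral and are isomers of each other, so the whole step is a hydrogen shift with a rearrangement of the double bonds along the chain.

Energies are electronic, at B3LYP-D3(BJ)/def2-SVP; the barrier is counted from the minimum at the reactant end of the path; each number in a solvent rests on single points at the gas-phase geometries and is set against the gas phase; 0.5 kcal/mol or less counts as about the same. For this step the calculation finds a barrier of 29.4 kcal/mol in the gas phase. In the conductor-like model acetonitrile raises the barrier by 0.3 kcal/mol and toluene raises it by 0.2 kcal/mol: both count as about the same as in the gas phase. In SMD acetonitrile lowers the barrier by 0.1 kcal/mol and toluene lowers it by 0.2 kcal/mol: both count as about the same as in the gas phase. Which of the two continuum models is used, the conductor-like one or SMD, moves the barrier by no more than 0.5 kcal/mol for either solvent. By charge is meant the IAO charge. The named atoms are H8 and the chain carbons C8, C9, C5, C4 and C1, and at them H8-C1 forms, H8-C8 breaks, C8-C9 and C5-C4 rise to double bonds, and C9-C5 and C4-C1 drop to single bonds. The named atoms bear 0.19 e more charge, whatever its sign, at the transition state than at the reactant end of the path. In every 100 steps computed alike whose named atoms bear over 0.10 e more charge, signs aside, at the transition state, acetonitrile in the conductor-like model lowers the barrier in 64, raises it in 16 and leaves it about the same in 20: this step belongs to the 20 with about the same barrier; in SMD acetonitrile leaves this step's barrier about the same.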